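The step is drawn as `COC(=O)[CH:5]=[N+:6]=[N-:1].c1cncc(C[C:8]#[CH:2])c1>>COC(=O)[C@H:5]1[N:6]=[N:1][CH:2]=[C:8]1Cc1cccnc1`. On the left, C5 carries the ester group and one hydrogen, and it is bonded to N6, which is bonded in turn to the end atom N1. In the other molecule, C8 carries a methylene group that links it to a pyridine ring, while C2, at the end of the triple bond, carries one hydrogen. The ester group stands directly on a reacting carbon, and the pyridine ring stands one carbon away from C8.

What changes between the two ends of the drawing? The bonds C5-C8 and N1-C2 form, and C5, N6, N1, C2 and C8 make up a five-membered ring on the right. C5-N6 drops to a single bond. C8-C2, drawn triple on the left, is drawn double on the right. The step drawn here, read from left to right, is a 1,3-dipolar cycloaddition of a diazo compound to an alkyne.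

How high is the saddle point on the way there? Energies are given in electronic energy at ωB97M-V/def2-TZVP//B3LYP-D3(BJ)/def2-SVP in the gas phase and a barrier is counted from the separated molecules, unless something else is named. The climb to it comes out as a barrier of 17.5 kcal/mol at ωB97M-V/def2-TZVP//B3LYP-D3(BJ)/def2-SVP in the gas phase, in electronic energy, above the separated molecules.

What other starting point does the path offer? The minimum at the reactant end of the path is the complex of the two partners. Counted from this complex, the step has a barrier of 25.9 kcal/mol at ωB97M-V/def2-TZVP//B3LYP-D3(BJ)/def2-SVP in the gas phase, in electronic energy, above the complex of the two partners.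

How far apart do the two zeros lie where the geometries were optimised? Counted from the complex of the two partners the barrier in electronic energy at B3LYP-D3(BJ)/def2-SVP in the gas phase is 10.5 kcal/mol higher than counted from the separated molecules. Keep basis-set superposition in mind: with a double-zeta basis, partners that sit close use each other's basis functions, so the complex and the saddle point both come out a few kcal/mol too low relative to the separated molecules.

What becomes of the barrier when the structures stay and the energy method changes? Keeping the structures of the saddle point and of the minima on both sides as B3LYP-D3(BJ)/def2-SVP gave them, the barrier in electronic energy above the separated molecules in the gas phase is 12.0 kcal/mol at B3LYP-D3(BJ)/def2-SVP, 10.3 kcal/mol at B3LYP-D3(BJ)/6-31G(d), 16.2 kcal/mol at B3LYP-D3(BJ)/def2-TZVP, 19.8 kcal/mol at ωB97X-D/def2-TZVP and 17.5 kcal/mol at ωB97M-V/def2-TZVP. Set against the level that supplied the geometries, each change has a shift of its own. For one change of basis, with B3LYP-D3(BJ)/def2-SVP as the reference, B3LYP-D3(BJ)/6-31G(d)//B3LYP-D3(BJ)/def2-SVP gives a barrier, counted from the separated molecules, that is 1.7 kcal/mol lower, in electronic energy in the gas phase. For another, with B3LYP-D3(BJ)/def2-SVP as the reference, B3LYP-D3(BJ)/def2-TZVP//B3LYP-D3(BJ)/def2-SVP gives a barrier, counted from the separated molecules, that is 4.2 kcal/mol higher, in electronic energy in the gas phase. For a change of functional, with B3LYP-D3(BJ)/def2-SVP as the reference, ωB97X-D/def2-TZVP//B3LYP-D3(BJ)/def2-SVP gives a barrier, counted from the separated molecules, that is 7.8 kcal/mol higher, in electronic energy in the gas phase.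

Where does the step lead once the ring has closed? The path ends with a -38.2 kcal/mol reaction energy at B3LYP-D3(BJ)/def2-SVP in the gas phase, in electronic energy, between the minima at the two ends of the path. The step has a -41.5 kcal/mol reaction energy at ωB97M-V/def2-TZVP//B3LYP-D3(BJ)/def2-SVP in the gas phase, in electronic energy, between the minima at the two ends of the path.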